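`C[SiH:5](C)[C@H:7]1[CH:3]=[CH:4][CH:9]=[C:8]1c1ccoc1`

Look first at the five-membered ring and at what hangs on it. C7 is the one ring carbon without a ring double bond, and it carries a hydrogen and a dimethylsilyl group, whose silicon, Si5, keeps a hydrogen of its own. On one side of C7 stands C8, which bears a furan ring, joined through a furan carbon that has no bond to the oxygen. On the other side stands C3, which carries a hydrogen and nothing else. Going on around the ring from C3 you meet C4 and C9, and C9 closes the circle at C8.

Here is the step: `C[SiH:5](C)[C@H:7]1[CH:3]=[CH:4][CH:9]=[C:8]1c1ccoc1>>C[SiH:5](C)[C@@H:3]1[CH:7]=[C:8](c2ccoc2)[CH:9]=[CH:4]1`

The step drawn here, read from left to right, is a [1,5]-sigmatropic shift of a silyl group around a cyclopentadiene ring.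

What can you read off the two sides? On the left the silicon stands on C7, and on the right it stands on C3, so Si5-C3 forms and Si5-C7 breaks. Now check the ring. C7-C8 rises to a double bond and C4-C9 rises to a double bond, while C3-C4 drops to a single bond and C9-C8 drops to a single bond. Count the hydrogens too: C3, C4, C7 and C9 each carry one on both sides, and C8 carries none. The furan ring stays on C8 throughout.

Two conventions for what comes next. Barriers are counted from the minimum at the reactant end of the path; unless something else is named they are given in electronic energy, in the gas phase, at B3LYP-D3(BJ)/def2-SVP. Also, the bond orders are of Wiberg's kind, in the IAO basis.

Now walk the path from the reactant end, and keep your eyes on the two bonds at Si5. Watch that atom in the computed path: at 26% of the stretch of the path in which the bonds change the electronic energy at B3LYP-D3(BJ)/def2-SVP in the gas phase is 11.5 kcal/mol above the minimum at the reactant end of the path, with Si5-C3 at 2.36 Å (bond order 0.19), Si5-C7 at 2.04 Å (0.61).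

Where does the transition state lie? The transition state comes at 45% of the stretch of the path in which the bonds change, and judged by how far the bond changes have come, the transition state is central.

How high is that saddle point? The calculation finds a barrier of 14.8 kcal/mol in electronic energy above the minimum at the reactant end of the path at B3LYP-D3(BJ)/def2-SVP in the gas phase, and beside it stands a barrier of 13.2 kcal/mol in electronic energy above the minimum at the reactant end of the path at ωB97M-V/def2-TZVP//B3LYP-D3(BJ)/def2-SVP in the gas phase.

Do the two bonds at silicon change together or one after the other? Si5-C7 and Si5-C3 are about equally far along at the transition state. Si5-C3 reaches half of its change at 44% of the stretch of the path in which the bonds change, and Si5-C7 reaches half of its change at 44% of that stretch.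

How many stages does the path have? The path has a single stage.

Now look once more at Si5, on the other side of the saddle point: at 49% of the stretch of the path in which the bonds change the electronic energy at B3LYP-D3(BJ)/def2-SVP in the gas phase is 14.5 kcal/mol above the minimum at the reactant end of the path, with Si5-C3 at 2.13 Å (bond order 0.47), Si5-C7 at 2.23 Å (0.32).

The point at 49% of that stretch is not the path's end: its energy stands 13.6 kcal/mol above the minimum at the product end of the path. The calculation gives a reaction energy in electronic energy between the minima at the two ends of the path at B3LYP-D3(BJ)/def2-SVP in the gas phase that comes to 0.9 kcal/mol.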